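`O=C(C(F)(F)F)/[CH:8]=[CH:9]\[CH2:7][O:6][CH:1]=[CH2:5]`

C5-C8 has to be made and O6-C7 has to be broken in the reaction `O=C(C(F)(F)F)/[CH:8]=[CH:9]\[CH2:7][O:6][CH:1]=[CH2:5]>>O=C(C(F)(F)F)[C@H:8]([CH2:5][CH:1]=[O:6])[CH:9]=[CH2:7]`. As drawn, from left to right, this step is a Claisen-type [3,3]-sigmatropic rearrangement of an allyl vinyl or allyl aryl ether, sulfide or amine.

The reactant `[CH2:5]=[CH:1][O:6][CH2:7]/[CH:9]=[CH:8]\C(=O)C(F)(F)F` is an open chain with an oxygen, O6, in the middle of it. On one side of O6 stands a vinyl group: C1 carries one hydrogen and is bonded to O6, and C5 is the methylene end of its double bond. On the other side of O6 stands C7, a methylene carbon, and C7 is bonded to C9. C9 and C8 share a second carbon-carbon double bond and carry one hydrogen each. That double bond is drawn cis: C7 on C9 and the ketone carbon on C8 stand on the same side of it. The ketone carbon also carries a trifluoromethyl group, and neither of these two carbons has a label among the reacting atoms. The two carbons that become bonded are therefore a bare methylene, C5, and C8, which carries the ketone.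

C5-C8 forms and O6-C7 breaks. C1-O6 rises to a double bond and C5-C1 drops to a single bond, which makes C1 and O6 an aldehyde on the methylene C5. C7-C9 rises to a double bond and C9-C8 drops to a single bond, which makes C9 and C7 a vinyl group on C8. In the product `[CH2:7]=[CH:9][C@@H:8]([CH2:5][CH:1]=[O:6])C(=O)C(F)(F)F`, C8 bears four different groups, and it is drawn as one configuration of this new stereocentre. At the saddle point the reacting atoms form a ring of six atoms: a chair, with the ketone's carbonyl group s-cis to the reacting C9-C8 double bond.

Counted from the reactant at its lowest located minimum: electronic energies, gas phase, geometries from B3LYP-D3(BJ)/def2-SVP throughout. This step's barrier reads 28.3 kcal/mol at B3LYP-D3(BJ)/def2-SVP and 28.2 kcal/mol at B3LYP-D3(BJ)/def2-TZVP, a move by -0.1 kcal/mol. For that change the class's median is -1.3 kcal/mol over 2,091 steps computed alike; eight of ten lie between -2.2 kcal/mol and -0.1 kcal/mol; this step lies at the upper edge of that span. What to allow for on a next step of this class computed alike: 1.2 kcal/mol around the barrier at B3LYP-D3(BJ)/def2-SVP with the class's median added, as in eight of ten or more of these steps. This step's own sum, 27.0 kcal/mol, misses its barrier at B3LYP-D3(BJ)/def2-TZVP by 1.2 kcal/mol: within the allowance.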